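As drawn, the step reads `c1c([C@@H]([C@H]2CCCN(C2=O)Cc2ccccc2)[OH:9])c(ccc1)Cl.[C:4](C)([n+:5]1cn(C)cc1)=O.O=[C:1](C)[O-:3]>>[O:9]([C@H]([C@H]1CCCN(C1=O)Cc1ccccc1)c1c(Cl)cccc1)[C:4](=O)C.[OH:3][C:1](=O)C.n1(c[n:5]cc1)C`. O9 carries H9 and stands on a carbon that also bears a chlorinated benzene ring and a ring carbon next to the amide carbonyl. The amide nitrogen of that ring carries a benzyl group. C4 carries a methyl group and a carbonyl oxygen, and its third neighbour is N5, a ring nitrogen of the methylimidazolium that bears the formal positive charge. O3 bears the formal negative charge of the acetate and is bonded to C1.

The change drawn is an acyl transfer from an acyl imidazolium ion to an alcohol, with a carboxylate taking the proton.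

Comparing the two sides of the drawing, O9-C4 forms, H9-O3 forms, C4-N5 breaks and O9-H9 breaks. None of this says what the saddle point looks like. How close are O9 and C4 there? Has N5 parted from C4? Does H9 stand nearer to O9 or to O3?

The saddle point has lengths of 1.96 Å for O9-C4 and 1.15 Å for H9-O3 and 1.51 Å for C4-N5 and 1.26 Å for O9-H9 at the saddle point. Those figures mean little alone, so what are they to be compared with? The bonds to be broken have C4-N5 measuring 1.44 Å at the path's start and O9-H9 measuring 1.01 Å at the reactant end of the path. The bonds to be made come to O9-C4 measuring 1.36 Å at the product end and H9-O3 measuring 0.98 Å at the product end.

Lengths of different atom pairs are hard to compare directly, so how much bonding does each pair carry at the transition state? Throughout, Wiberg bond orders were computed with GFN2-xTB. Around C4 the calculation shows a bond order of 0.32 for O9-C4 in the transition state beside a bond order of 0.84 for C4-N5. Around H9 it has a bond order of 0.32 for O9-H9 beside a bond order of 0.51 for H9-O3. And what of the acetate itself? Its C1-O3 bond shows a bond order of 1.31 for C1-O3.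

Two questions are open: what is the barrier, and where does the step come out? For both, barriers are counted from the minimum on the reactant side, as gas-phase electronic energy; at the start of the path the molecules lie together as one complex. Behind the geometries and energies stands the neural network potential OrbMol v2. The potential imitates ωB97M-V/def2-TZVPD. A small network trained on similar steps at the potential's target DFT level corrected each electronic energy. The calculation shows a 9.7 kcal/mol barrier. The balance of the step is an energy change of -10.8 kcal/mol between the minima at either end, with the products still together as one complex. The barrier starts from a single conformer and arrangement of the partners, and a lower one may exist. Zero-point energy is not part of the electronic energies, while a hydrogen moves in this step. At the end of this path the imidazole has left the carbon; a shallow tetrahedral adduct on the way is not ruled out at the reference level.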